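`N[CH2:5][N:2]=[C:9]=O.[OH2:4]`

In the isocyanate `N[CH2:5][N:2]=[C:9]=O`, the nitrogen N2 carries a methylene carbon C5 and no hydrogen, and C5 bears an amino group in addition to its two hydrogens. The other neighbour of N2 is the central carbon C9, which is doubly bonded both to N2 and to its terminal oxygen. The partner is a water molecule, with the oxygen O4 and one of its hydrogens, H4, as the reacting atoms. The reaction as drawn is `N[CH2:5][N:2]=[C:9]=O.[OH2:4]>>N[CH2:5][C:9](=O)[NH:2][OH:4]`. In the drawn product the amino group is still on C5, but C5 is now bonded to C9, which keeps its oxygen. N2 now carries both the former H4 and a hydroxyl group built on O4. Three bonds form, C5-C9, N2-H4 and N2-O4, and two break, C5-N2 and O4-H4, while N2-C9 drops to a single bond.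

From the structures the forecaster reasoned that the step would amount to a shift of the aminomethyl group from N2 to C9, coupled to an addition of water at nitrogen. The forecaster reasoned that breaking C5-N2 while N2-O4 was only partly made would leave a very electron-poor nitrogen. It reasoned that O4 should therefore engage N2 first, and that C5-N2 should give way only afterwards as C5 slid onto C9. The forecaster pictured two stages within one saddle point: attachment of the water oxygen, then migration together with proton transfer. The transition state should come late and should resemble a bridged, half-migrated structure. The forecaster pictured a three-centre arrangement of C5, N2 and C9 at the top of the path. The forecaster judged the barrier to be very high.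

Two questions guide the reading of the path: where the transition state lies, and whether the bonds change together or one after the other. To follow the energy along the way, a convention is needed: barriers are counted from the complex of the two partners; unless something else is named they are given in electronic energy, in the gas phase, at B3LYP-D3(BJ)/def2-SVP. For the state of each bond, bond orders are Wiberg bond orders in the IAO basis and charges are IAO charges. Three contacts deserve attention in the molecule: C5-N2 between the methylene carbon and the nitrogen, C5-C9 between the methylene carbon and the central carbon, and N2-O4 between the nitrogen and the water oxygen. In the calculation, 24% into the stretch of the path in which the bonds change, the electronic energy at B3LYP-D3(BJ)/def2-SVP in the gas phase stands at 32.6 kcal/mol above the complex of the two partners; C5-C9 is 2.18 Å long (bond order 0.12), N2-H4 is 2.39 Å long (0.01), N2-O4 is 2.56 Å long (0.01), C5-N2 is 2.03 Å long (0.44), O4-H4 is 0.97 Å long (0.87).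

Do C5-N2 and N2-O4 change together or one after the other? C5-N2 is half changed at 21% of the stretch of the path in which the bonds change, and N2-O4 is half changed at 80% of that stretch. As for the sequence of these two, the blind forecast that N2-O4 would change before C5-N2 along the path does not hold: along the path N2-O4 lags behind C5-N2. The new carbon-carbon bond is the one to place beside them. C5-C9 is half changed at 56% of the stretch of the path in which the bonds change, and along the path C5-C9 lags behind C5-N2. Its relation to the nitrogen-oxygen bond is plain as well: along the path C5-C9 changes before N2-O4.

Attention now moves to the two bonds at H4, N2-H4 and O4-H4, which are read here beside the bonds at C5 and N2. In the optimised path, 76% into the stretch of the path in which the bonds change, the electronic energy at B3LYP-D3(BJ)/def2-SVP in the gas phase stands at 73.0 kcal/mol above the complex of the two partners; C5-C9 is 1.63 Å long (bond order 0.75), N2-H4 is 1.84 Å long (0.04), N2-O4 is 1.87 Å long (0.45), C5-N2 is 2.30 Å long (0.10), O4-H4 is 0.97 Å long (0.81). At 76% of that stretch the path is not yet at its end: the energy there lies 47.0 kcal/mol above the minimum at the product end of the path. The step has a reaction energy of 26.0 kcal/mol in electronic energy between the minima at the two ends of the path at B3LYP-D3(BJ)/def2-SVP in the gas phase.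

Where does the top of the path lie? The transition state comes at 89% of the stretch of the path in which the bonds change. The forecast of a bridged, half-migrated structure there does not hold: the shift of C5 from N2 to C9 is largely complete before this point. The climb to this saddle point comes out as an 85.6 kcal/mol barrier in electronic energy above the complex of the two partners at B3LYP-D3(BJ)/def2-SVP in the gas phase. Beside it stands a 90.0 kcal/mol barrier in electronic energy above the complex of the two partners at ωB97M-V/def2-TZVP//B3LYP-D3(BJ)/def2-SVP in the gas phase. The blind forecast of 70.0 kcal/mol for the barrier in electronic energy above the complex of the two partners at B3LYP-D3(BJ)/def2-SVP in the gas phase came out 15.6 kcal/mol too low.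

How do the bonds stand against each other at this saddle point? C5-N2 is further along than N2-O4 at the transition state, and at the transition state, N2-O4 is less advanced than C5-C9. The two bonds at H4 form a pair of their own: at the transition state, O4-H4 and N2-H4 are about equally far along. The hydrogen transfer has its place on the path as well: N2-H4 is half changed at 89% of the stretch of the path in which the bonds change, and O4-H4 is half changed at 89% of that stretch. Seen against the breaking carbon-nitrogen bond, along the path N2-H4 lags behind C5-N2. The forecast that migration would go together with proton transfer does not hold: the migration comes first. On the position of the saddle point, the blind forecast that the transition state would be late holds: judged by how far the bond changes have come, the transition state is late. The forecast that the path would run in two stages holds: the path runs in two stages through a single transition state, with no minimum between them.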